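The bonds to be made in `F/[CH:1]=[CH:6]/CCC/[CH:8]=[CH:9]/[C:5](Cl)=[CH2:3]>>F[C@H:1]1[CH2:3][C:5](Cl)=[CH:9][C@H:8]2CCC[C@@H:6]21` are C3-C1 and C8-C6. No bond is drawn as breaking. C1-C6, C3-C5 and C9-C8 each drop to a single bond, and C5-C9 rises to a double bond. The reactant is an open chain with a fluorine on C1, a chlorine on C5 and a methylene end at C3. Three carbons link C6 and C8. In the product, a six-membered ring runs through C1, C3, C5, C9, C8 and C6, and the link between C6 and C8 closes a five-membered ring.

As drawn, from left to right, this step is an intramolecular Diels-Alder reaction.

The saddle point and the minima on both sides were optimised at B3LYP-D3(BJ)/def2-SVP in the gas phase, and the ring fusion at the saddle point is trans. Every other level here is a single point on those geometries. What barrier does each level give for this one saddle point, and what reaction energy? By how much does each barrier differ from the one at the level of the geometry?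

Energies are given in electronic energy at B3LYP-D3(BJ)/def2-SVP in the gas phase and a barrier is counted from the reactant at its lowest located minimum, unless something else is named. The step has a barrier that comes to 27.6 kcal/mol above the reactant at its lowest located minimum, in electronic energy at B3LYP-D3(BJ)/def2-SVP in the gas phase. The first single point, on the same structures, gives a barrier that comes to 32.4 kcal/mol above the reactant at its lowest located minimum, in electronic energy at B3LYP/def2-SVP//B3LYP-D3(BJ)/def2-SVP in the gas phase. The second, with a change of basis set, gives a barrier that comes to 29.5 kcal/mol above the reactant at its lowest located minimum, in electronic energy at B3LYP-D3(BJ)/def2-TZVP//B3LYP-D3(BJ)/def2-SVP in the gas phase. The third, with a change of functional as well, gives a barrier that comes to 31.4 kcal/mol above the reactant at its lowest located minimum, in electronic energy at M06-2X/def2-TZVP//B3LYP-D3(BJ)/def2-SVP in the gas phase.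

Now the reaction energies, in the same order. For the step from open chain to fused rings, the calculation has a reaction energy that comes to -34.8 kcal/mol between the reactant and the product, each at its lowest located minimum, in electronic energy at B3LYP-D3(BJ)/def2-SVP in the gas phase. The first single point gives a reaction energy that comes to -31.7 kcal/mol between the reactant and the product, each at its lowest located minimum, in electronic energy at B3LYP/def2-SVP//B3LYP-D3(BJ)/def2-SVP in the gas phase. The second gives a reaction energy that comes to -29.8 kcal/mol between the reactant and the product, each at its lowest located minimum, in electronic energy at B3LYP-D3(BJ)/def2-TZVP//B3LYP-D3(BJ)/def2-SVP in the gas phase. The third gives a reaction energy that comes to -35.8 kcal/mol between the reactant and the product, each at its lowest located minimum, in electronic energy at M06-2X/def2-TZVP//B3LYP-D3(BJ)/def2-SVP in the gas phase.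

That leaves the shifts in the barrier, set against the level of the geometry. For the dispersion term, at B3LYP-D3(BJ)/def2-SVP, in electronic energy, the D3(BJ) dispersion term lowers the barrier, counted from the reactant at its lowest located minimum, by 4.8 kcal/mol. For the basis set, in electronic energy in the gas phase, the change from B3LYP-D3(BJ)/def2-SVP to B3LYP-D3(BJ)/def2-TZVP//B3LYP-D3(BJ)/def2-SVP raises the barrier, counted from the reactant at its lowest located minimum, by 1.9 kcal/mol. For the third single point, in electronic energy in the gas phase, the change from B3LYP-D3(BJ)/def2-SVP to M06-2X/def2-TZVP//B3LYP-D3(BJ)/def2-SVP raises the barrier, counted from the reactant at its lowest located minimum, by 3.8 kcal/mol.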